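Look at the groups that sit on the reacting atoms in the reaction as drawn, `CC(=O)[C:4]#[N+:3][O-:9].C/[CH:2]=[CH:5]/C=O>>CC(=O)[C:4]1=[N:3][O:9][C@H:2](C)[C@H:5]1C=O`. The step drawn here, read from left to right, is a 1,3-dipolar cycloaddition of a nitrile oxide to an alkene.

What sits on the nitrile oxide? Its carbon, C4, carries an acetyl group. C4 is triply bonded to N3, N3 bears the positive formal charge, and O9, at the end of this chain of three atoms, bears the negative one. And the alkene? Each of its two carbons, C2 and C5, carries one hydrogen and one group: a methyl group on C2 and a formyl group on C5. The double bond is drawn trans, with those two groups on opposite sides of it.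

Now, which atoms pair up? The labels tell you: the two ends of the chain, C4 and O9, each meet one alkene carbon, C4 meeting C5 and O9 meeting C2. So the carbon with the acetyl group is joined to the carbon with the formyl group, and the oxygen is joined to the carbon with the methyl group. How many bonds form? Two: C4-C5 forms, and O9-C2 forms. C5-C2 drops to a single bond, and C4-N3 drops to a double bond. The carbonyl groups of the acetyl and formyl substituents are drawn unchanged on both sides.

What is new in the product? One ring of five atoms, with the formal charges gone from N3 and O9, and with C2 and C5 drawn as stereocentres.

B3LYP-D3(BJ)/def2-SVP, gas phase, for energies, geometries and harmonic frequencies alike; in this class two molecules meet at the saddle point, and both barriers count from the separated molecules. The energy that vibrations keep at absolute zero, the zero-point energy, differs between starting point and saddle point: that difference is added. 5.4 kcal/mol in electronic energy, 6.6 kcal/mol with zero-point energy: a correction of +1.2 kcal/mol. Over 1,460 counted reactions of the class: a median of +0.8 kcal/mol, +0.2 kcal/mol to +1.2 kcal/mol for four in five. For a further reaction of the class: its electronic barrier plus 0.8 kcal/mol, margin 0.6 kcal/mol: enough in at least four of five counted reactions. Here: 5.4 kcal/mol plus 0.8 kcal/mol makes 6.2 kcal/mol, against 6.6 kcal/mol computed: 0.4 kcal/mol apart, inside the margin.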